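`C[C:2]#[N+:9][N-:6][C:8](c1ccccc1F)=[CH2:3]`

The bonds to be made and broken between C2, C3, N6, C8 and N9 are those of the labelled reaction `C[C:2]#[N+:9][N-:6][C:8](c1ccccc1F)=[CH2:3]>>C[C:2]1=[N:9][N:6]=[C:8](c2ccccc2F)[CH2:3]1`. As drawn, from left to right, this step is a 1,5-electrocyclisation of an N-vinyl nitrile imine. One bond has to be made, C2-C3, and no bond has to be broken outright; the other changes in the drawn structures are changes of bond order. The reactant has an open chain that runs from C3 through C8, N6 and N9 to C2. C2 stands at one end of this chain, bears a methyl group and is triply bonded to N9. N9 carries the formal positive charge and has N6 as its other neighbour. N6 carries the formal negative charge, bears no hydrogen and is singly bonded to C8. C8 bears a phenyl ring and is doubly bonded to C3. The fluorine of that ring stands on the carbon next to the one attached to C8. C3 stands at the other end of the chain as a methylene carbon with two hydrogens. C2 and C3 are thus the two ends of the chain, so a bond between them closes a ring. As C2-C3 forms, C2-N9 drops to a double bond, N6-C8 rises to a double bond and C8-C3 drops to a single bond. The methyl group and the fluorinated phenyl ring keep their places on C2 and C8. The product is a neutral five-membered ring with two adjacent nitrogen atoms. Its new features are the C2-C3 bond, which makes C3 a ring methylene carbon between C2 and C8, and the absence of formal charges on N6 and N9. Counted from the reactant at its lowest located minimum; in this class one molecule passes through the saddle point; all at B3LYP-D3(BJ)/def2-SVP in the gas phase, the geometries and harmonic frequencies too. The energy that vibrations keep at absolute zero, the zero-point energy, differs between starting point and saddle point: that difference is added. A correction of -0.9 kcal/mol leads from 19.7 kcal/mol in electronic energy to 18.8 kcal/mol with zero-point energy. Four in five of 99 counted reactions of the class show a correction from -0.8 kcal/mol to -0.5 kcal/mol, median -0.7 kcal/mol. For a further reaction of the class: its electronic barrier less 0.7 kcal/mol, margin 0.2 kcal/mol: enough in at least four of five counted reactions. Here: 19.0 kcal/mol with the median correction, 18.8 kcal/mol by the calculation: 0.2 kcal/mol apart, inside the margin.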